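A: The bonds at stake all lie in the ring of `CC(C)(C)[C@@H:5]1[CH2:7][O:3][C:8]1=O>>CC(C)(C)[CH:5]=[C:8]=O.[CH2:7]=[O:3]`: C5-C7 breaks and O3-C8 breaks, while C5-C8 rises to a double bond and C7-O3 rises to a double bond.

B: Does any bond form between atoms that start apart?

A: None does. The lactone `CC(C)(C)[C@@H:5]1[CH2:7][O:3][C:8]1=O` is a four-membered ring of C5, C7, O3 and C8. C5 carries the tert-butyl group and one hydrogen, C7 is the ring methylene, O3 is the ring oxygen, and C8 is the carbonyl carbon.

B: So two opposite ring bonds go and the other two stay. Which atoms end up with which partner?

A: C5 stays on C8, and the carbonyl oxygen stays on C8 too. That fragment is the ketene `CC(C)(C)C=C=O`. C7 stays on O3, and that fragment is formaldehyde, `C=O`.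

B: Does any hydrogen have to move?

A: None does. C7 has two hydrogens in the ring and two in formaldehyde, and C5 has its one hydrogen on both sides.

B: And the tert-butyl group?

A: It stays on C5, with its own bonds as drawn. The stereocentre at C5 is gone in the ketene, where C5 has a double bond to C8.

B: What does C8 look like at the end?

A: C8 has two double bonds, one to C5 and one to its oxygen, and it carries no hydrogen. O3 starts as the ring oxygen between C7 and C8 and ends as the oxygen of formaldehyde.

B: Two molecules from one, then. How high is the barrier to this cleavage?

A: No structure was relaxed in a solvent: each number there rests on single points at the gas-phase geometries and is set against the gas phase; energies are electronic, at B3LYP-D3(BJ)/def2-SVP, the barrier counted from the minimum at the reactant end of the path; 0.5 kcal/mol or less counts as about the same.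

B: For this cleavage of the lactone ring, what comes out?

A: The calculation finds a barrier of 57.4 kcal/mol in the gas phase.

B: For acetonitrile, the conductor-like model raises the barrier by 1.4 kcal/mol; SMD raises it by 1.9 kcal/mol.

A: For toluene, the conductor-like model raises the barrier by 0.8 kcal/mol; SMD raises it by 1.1 kcal/mol.

B: Acetonitrile leaves the barrier 0.6 kcal/mol above where toluene leaves it, both in the conductor-like model.

A: By charge is meant the IAO charge.

B: The labelled atoms are C5, C7, O3 and C8, the ring atoms of the lactone as drawn; at them C5-C7 breaks, O3-C8 breaks, C5-C8 rises to a double bond and C7-O3 rises to a double bond.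

A: Signs aside, the labelled atoms bear 0.17 e more charge at the transition state than at the reactant end of the path. Of every 100 steps computed alike whose labelled atoms bear over 0.10 e more charge, signs aside, at the transition state, acetonitrile in the conductor-like model lowers the barrier in 64, leaves it about the same in 20 and raises it in 16: this step is one of the 16 with the higher barrier; in SMD acetonitrile raises this step's barrier.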